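Question: what does a reader of the bare structures foresee for the ring closure between `[CH2:7]=[CH:8]/[CH:1]=[CH:3]/C#N` and `CC(=O)/[CH:5]=[CH:2]/Cl`, and what does the calculation return for each item?

The forecaster's first thought was that this should be a ring-forming addition in which both new bonds are made in one act. The drawn structures give the frame. Partner A is `[CH2:7]=[CH:8]/[CH:1]=[CH:3]/C#N`, which bears C1, C3, C7 and C8, and partner B is `CC(=O)/[CH:5]=[CH:2]/Cl`, which bears C2 and C5. C7-C5 forms and C3-C2 forms. The product `CC(=O)[C@@H:5]1[CH2:7][CH:8]=[CH:1][C@@H:3](C#N)[C@H:2]1Cl` contains a ring of six carbon atoms. C3 carries the cyano group, C2 carries the chlorine, C5 carries the acetyl group, and C7 is a plain methylene end. The path considered is the exo one, with the reacting atoms arranged in a ring of six atoms at the transition state.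

On the barrier, the forecaster reasoned that the two molecules are electronically badly paired. It thought that the cyano group would pull electron density out of the four-carbon unit, and it thought that the acetyl group and the chlorine would leave the other double bond depleted as well. The orbital interaction that usually carries such a ring closure should then be weak. The forecaster argued further that joining the methylene end to the carbon next to the carbonyl group would be the less helpful polarisation. The exo arrangement was expected to bring no extra help from the acetyl group. For these reasons the barrier was expected to lie above that of a plain four-carbon unit meeting a simple enone.

On the geometry, the forecaster pictured an uneven transition state. It reasoned that C7 and C5 are the less encumbered pair, so that their bond should be the shorter of the two. The bond between C3 and C2 was expected to trail and to be the longer one, since the forecaster thought that two substituted carbons would come together less readily. The forecaster judged that both separations would lie beyond a full bond yet inside mere contact. It concluded that the transition state should stand in the middle of the path.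

Now the calculation, beginning with the geometry. At the methylene end, the optimised saddle point has C7-C5 measuring 2.25 Å at the transition state. The forecast of 2.15 Å for C7-C5 came out 0.10 Å too short, which counts as a hit. Between the cyano-bearing and the chlorine-bearing carbons the same structure shows C3-C2 measuring 2.21 Å. For this second distance, the forecast of 2.35 Å for C3-C2 came out 0.14 Å too long, which counts as a hit. Set side by side, C7-C5 at the transition state, 2.25 Å, is longer than C3-C2, 2.21 Å. For scale, the finished ring has C7-C5 measuring 1.55 Å at the product end of the path and C3-C2 measuring 1.54 Å.

The energy comes next, and a convention is needed: unless something else is named, an energy here is an electronic energy at ωB97M-V/def2-TZVP on geometries from B3LYP-D3(BJ)/def2-SVP in the gas phase, and a barrier is counted from the separated molecules. On the level of the geometries the climb comes out as a 12.6 kcal/mol barrier in electronic energy above the separated molecules at B3LYP-D3(BJ)/def2-SVP in the gas phase. This climb can be taken apart. It takes 20.3 kcal/mol of electronic energy to distort partner A into its transition-state shape at B3LYP-D3(BJ)/def2-SVP in the gas phase. It also takes 12.3 kcal/mol of electronic energy to distort partner B into its transition-state shape at B3LYP-D3(BJ)/def2-SVP in the gas phase. Against these costs stands an electronic interaction energy of -20.1 kcal/mol between the two distorted partners at the transition state at B3LYP-D3(BJ)/def2-SVP in the gas phase. The frontier orbitals bear on the pairing of the two molecules: the gap from the HOMO of partner B to the LUMO of partner A at B3LYP-D3(BJ)/def2-SVP, 4.7 eV, is smaller than the gap from the HOMO of partner A to the LUMO of partner B at B3LYP-D3(BJ)/def2-SVP, 5.2 eV. With the refined energies the computed result is an 18.5 kcal/mol barrier in electronic energy above the separated molecules at ωB97M-V/def2-TZVP//B3LYP-D3(BJ)/def2-SVP in the gas phase. Regarding that height, the blind forecast of 23.0 kcal/mol for the barrier in electronic energy above the separated molecules at ωB97M-V/def2-TZVP//B3LYP-D3(BJ)/def2-SVP in the gas phase came out 4.5 kcal/mol too high. The whole step comes with a reaction energy of -43.5 kcal/mol in electronic energy between the separate, relaxed molecules of the two sides at ωB97M-V/def2-TZVP//B3LYP-D3(BJ)/def2-SVP in the gas phase.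

What remains is where on the path the saddle point stands, and this is read from bond orders. A definition is due: by bond order is meant the Wiberg bond order in the IAO basis, by charge the IAO charge, at B3LYP-D3(BJ)/def2-SVP. As to the course of the path, the path has a single stage, and along the path C3-C2 and C7-C5 change together. For the new bonds, the bond order of C7-C5 at the transition state, 0.36, and that of C3-C2, 0.36, are about the same. The calculation also assigns a synchronicity of 1.00 at the transition state. In terms of progress, the two forming bonds have made 37% of their change in bond order on average at the transition state. On the position of the saddle point, the blind forecast that the transition state would be central does not hold: the transition state is early.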